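`C(O)[C@@H]1[C@@H](O)[C@@H]([C@@H](O)[C@H](Oc2c(/C=C/c3ccc(O)cc3)cc(OC[CH:9]=[CH2:7])[c:1]c2O[C@H]2[C@@H]([C@@H](O)[C@H](O)[C@H](O2)CO)O)O1)O`

The bonds to account for are C9-C1 and C7-C9, in the step `C(O)[C@@H]1[C@@H](O)[C@@H]([C@@H](O)[C@H](Oc2c(/C=C/c3ccc(O)cc3)cc(OC[CH:9]=[CH2:7])[c:1]c2O[C@H]2[C@@H]([C@@H](O)[C@H](O)[C@H](O2)CO)O)O1)O>>[C@@H]1(O)[C@H]([C@@H](O[C@H](CO)[C@H]1O)Oc1c(O[C@@H]2O[C@H](CO)[C@@H](O)[C@H](O)[C@H]2O)[c:1]2[C@@H:9](COc2cc1/C=C/c1ccc(O)cc1)[CH2:7])O`. C9-C1 forms, C7-C9 becomes a single bond, and no bond is drawn as breaking. In kind, the step is a five-membered ring closure by an aryl radical on an allyl group.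

C1 is the radical carbon of the central benzene ring. One ring neighbour of C1 bears the allyloxy group, and the other bears a sugar joined through oxygen. Further round the ring sit a second sugar, joined the same way, and a para-hydroxystyryl group, trans as drawn. In the allyl group, C9 is the inner alkene carbon and C7 the terminal methylene carbon. The product carries a new five-membered ring that contains one oxygen, and its unpaired electron is drawn on C7, a methylene carbon attached to C9.

What, then, do the structures leave open? How far apart are C9 and C1 in the transition structure, and how far has C7-C9 moved from its length in the reactant? That reactant has C7-C9 of length 1.32 Å at the reactant end. The calculation places the reacting carbons at a C9-C1 distance of 2.36 Å in the transition state, beside a C7-C9 distance of 1.34 Å at the saddle. The optimised product has C9-C1 at 1.52 Å in the path's last minimum, beside C7-C9 measuring 1.49 Å at the path's end.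

How high does the barrier lie, and where does the step finish? For the energies, the measure is gas-phase electronic energy, from the path's first minimum. Behind coordinates and energies stands OrbMol v2 (a neural network potential). The ring closure comes out with a 1.9 kcal/mol barrier. Its balance is a -35.7 kcal/mol reaction energy between the minima at either end. The path was traced from a single initial conformer. The potential mimics ωB97M-V/def2-TZVPD.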